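`F[C:1](=[CH2:3])[CH:4]=[O:7].C1C[CH:5]=[CH:2]O1>>F[C:1]1=[CH:4][O:7][C@@H:2]2OCC[C@@H:5]2[CH2:3]1`

`Cl[C:1](=[CH2:3])[CH:4]=[O:7].C1C[CH:5]=[CH:2]O1>>Cl[C:1]1=[CH:4][O:7][C@@H:2]2OCC[C@@H:5]2[CH2:3]1`

The pair shown is made of two reactions of a single class: from left to right as drawn, a hetero-Diels-Alder reaction of a heterodiene with an alkene each time.

One atom is swapped between the two drawings: C1 carries fluorine in the fluoro member and chlorine in the chloro member. The left-hand side of each reaction holds two molecules. One is a three-carbon aldehyde, in which the halogen-bearing C1 has a double bond to the end methylene carbon C3 and a single bond to the aldehyde carbon C4, and C4 has a double bond to O7. The other is a five-membered ring with one oxygen in it and a double bond between C5 and C2, and C2 is the carbon attached to that ring oxygen. The right-hand side holds one molecule: a new six-membered ring of C1, C3, C5, C2, O7 and C4, sharing C5 and C2 with the five-membered ring. Two bonds are new: C3-C5 forms and O7-C2 forms. C3-C1 drops to a single bond, C4-O7 drops to a single bond, and C5-C2 drops to a single bond. C1-C4 rises to a double bond. On both sides the halogen sits directly on C1, an atom whose bonds change. Neither of the two new bonds ends on C1.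

Reaction energies are ranked with their signs, the more negative being the lower, and not ranked at 1.0 kcal/mol or less apart; either member's reaction energy is a difference between the separate, relaxed molecules of the two sides: right-hand side less left-hand side; the four numbers rest on the structures optimised in the gas phase; only the medium changes; the reaction energies stay electronic and at B3LYP-D3(BJ)/def2-SVP.

In the gas phase the fluoro member shows a reaction energy of -33.9 kcal/mol, the chloro member one of -36.3 kcal/mol; the chloro member's reaction energy is the lower of the two, by 2.4 kcal/mol.

The fluoro member has a reaction energy of -33.0 kcal/mol in a conductor-like polarizable continuum model of acetonitrile, the chloro member one of -35.4 kcal/mol, so that the chloro member lies 2.4 kcal/mol lower.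

The chloro member's reaction energy less the fluoro member's equals the energy of an exchange on paper, in which the chloro member's reaction runs forwards and the fluoro member's backwards.

Between the gas phase and the conductor-like model of acetonitrile the shifts in reaction energy are +0.9 kcal/mol for the fluoro member, +0.9 kcal/mol for the chloro member; the difference is -2.4 kcal/mol both times: unchanged to the tenth.

In this class, where 112 pairs of 141 reactions are counted, 0.6 kcal/mol is the median size of a difference's change, 2.4 kcal/mol that of a reaction energy's shift; in eight pairs out of ten the change is 1.3 kcal/mol or less; of 76 pairs with a lower member in the gas phase, that member is still the lower in the conductor-like model of acetonitrile in 73, the other one in none, and the call is too close in 3; this pair is part of that count.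

Given a further pair from this class, take the difference in the conductor-like model of acetonitrile to be its value in the gas phase: within 1.3 kcal/mol of that value eight times out of ten; the ranking is kept in 73 of 76 ranked pairs; single reaction energies are shifted at least twice as much, 2.4 kcal/mol against 0.6 kcal/mol in the median; agreement between the two settings is counted; the accuracy of the continuum model is a separate matter.

The rule holds exactly here: the difference is the same to the tenth at both settings; and the chloro member keeps the lower reaction energy from the gas phase to the conductor-like model of acetonitrile.

How often such an estimate holds was counted on some computed cases of the class; for further cases it may hold less often.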